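`COC[C@@H:1]1[CH:6]=[CH:4][CH2:5][S:7]1(=O)=O>>COC/[CH:1]=[CH:6]/[CH:4]=[CH2:5].O=[S:7]=O`

`CC(C)(C)[C@@H:1]1[CH:6]=[CH:4][CH2:5][S:7]1(=O)=O>>CC(C)(C)/[CH:1]=[CH:6]/[CH:4]=[CH2:5].O=[S:7]=O`

Each of the two reactions drawn here, read from left to right, is a cheletropic loss of sulfur dioxide from a 3-sulfolene to a diene.

One group is swapped between these two drawings: the methoxymethyl member has a methoxymethyl group on C1, and the tert-butyl member has a tert-butyl group there. Everything else in the two starting molecules is drawn alike. Each is a five-membered ring of four carbons and one sulfur, and the sulfur carries two doubly bonded oxygens. Going round the ring, C1 is bonded to C6, C6 is double-bonded to C4, C4 is bonded to the methylene carbon C5, C5 is bonded to S7, and S7 is bonded back to C1. In both reactions C1-S7 and C5-S7 break. C1-C6 rises to a double bond, C4-C5 rises to a double bond, and C6-C4 drops to a single bond. The swapped group sits directly on C1, one of the two carbons whose bond to S7 breaks. The methoxymethyl group is joined through its methylene carbon, and the tert-butyl group through a carbon bearing three methyls. S7 leaves with its two oxygens as sulfur dioxide. The four carbons C1, C6, C4 and C5 remain as an open-chain diene, with a bare methylene end at C5, the group on C1, and the C1-C6 double bond drawn trans.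

Gaps of 1.0 kcal/mol or less are left uncalled; the numbers compared are electronic energies in the gas phase; a barrier means, for both members, the height above the reactant at its lowest located minimum; one set of geometries, from B3LYP-D3(BJ)/def2-SVP, serves both levels.

The methoxymethyl member's barrier stands at 19.2 kcal/mol and the tert-butyl member's at 16.8 kcal/mol at B3LYP/def2-SVP; the tert-butyl member's is the lower by 2.4 kcal/mol.

For the methoxymethyl member the barrier at B3LYP-D3(BJ)/def2-SVP is 21.1 kcal/mol, for the tert-butyl member it is 18.3 kcal/mol; the gap is 2.8 kcal/mol, and the lower barrier is the tert-butyl member's.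

Set against B3LYP/def2-SVP, B3LYP-D3(BJ)/def2-SVP moves the methoxymethyl member's barrier by +1.9 kcal/mol and the tert-butyl member's by +1.5 kcal/mol; the gap, the tert-butyl member's barrier less the methoxymethyl member's, goes from -2.4 kcal/mol to -2.8 kcal/mol: a move of 0.4 kcal/mol.

Taking the counted pairs of the class together, 438 pairs of 294 reactions, barriers move by 0.6 kcal/mol in the median, gaps by 0.5 kcal/mol, each taken without its sign; in eight of ten pairs the gap moves by 1.1 kcal/mol at most; where the gap is called at B3LYP/def2-SVP, in 287 pairs, the order holds at B3LYP-D3(BJ)/def2-SVP in 233, turns in none and is too close to call in 54; this pair is one of those counted.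

Turning to a further pair of the class, the gap at B3LYP/def2-SVP carries over to B3LYP-D3(BJ)/def2-SVP as it is, within 1.1 kcal/mol in eight cases of ten; against a gap's 0.5 kcal/mol, a barrier's own median move is 0.6 kcal/mol: more, but not twice as much; none of these numbers says how accurate either level is.

This pair's gap moves by 0.4 kcal/mol, within the allowance of 1.1 kcal/mol; the tert-butyl member has the lower barrier at B3LYP/def2-SVP and at B3LYP-D3(BJ)/def2-SVP alike: the order holds.

How often such an estimate holds was counted on some computed cases of the class; for further cases it may hold less often.

The barriers are better taken from ωB97M-V/def2-TZVP, which on the same geometries gives 33.9 kcal/mol for the methoxymethyl member and 31.0 kcal/mol for the tert-butyl member.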